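Which bonds have to be made and broken in `O=[C:9]=[CH2:7].FC[C:1]#[CH:5]>>O=[C:9]1[CH2:7][CH:5]=[C:1]1CF`, and what does each labelled atom bear when the step is over?

The step drawn here, read from left to right, is a [2+2] cycloaddition of a ketene with an alkyne to a cyclobutenone.

Two new bonds have to be made: C7-C5 and C9-C1. Each of them joins a carbon of one molecule to a carbon of the other. No bond has to break outright. The two remaining changes are losses of bond order, one in each molecule, so let us take the molecules in turn.

The ketene is a chain of three heavy atoms. C7 is its methylene end and carries two hydrogens. It is doubly bonded to C9, which carries no hydrogen and is doubly bonded in turn to the oxygen. In this step C7-C9 drops to a single bond, while the carbon-oxygen double bond stays as drawn.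

The alkyne has its triple bond between C1 and C5. C5 is the terminal carbon and carries one hydrogen. C1 is the inner carbon and carries the fluoromethyl group, a carbon with two hydrogens and one fluorine. That group has no label of its own, and none of its bonds is on the list of changes. C1-C5 is a triple bond as drawn on the left and a double bond as drawn on the right.

Now the pairing as drawn. The methylene end C7 bonds to C5, the alkyne carbon with the hydrogen, and the ketene's middle carbon C9 bonds to C1, the alkyne carbon with the fluoromethyl group. No hydrogen changes its carbon.

What is new in the product is a four-membered ring, read round as C9, C7, C5, C1 and back to C9. It holds a ring ketone at C9 and bears the fluoromethyl group on the alkene carbon C1.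

Counted from the separated molecules; in this class two molecules meet at the saddle point; all at B3LYP-D3(BJ)/def2-SVP, geometries and harmonic frequencies too, as ideal gases at 298.15 K and 1 atm each.

The Gibbs free energy of activation is the electronic barrier plus the changes in zero-point energy and thermal enthalpy, plus the entropy term, which is minus the temperature times the change in entropy.

The barrier goes from 24.7 kcal/mol in electronic energy to 37.6 kcal/mol in free energy: by +12.9 kcal/mol.

Two molecules become one unit at the saddle point, so free motion turns into vibration: the entropy term alone comes to +12.1 kcal/mol.

Over 70 counted reactions of the class: a median of +11.9 kcal/mol, +10.2 kcal/mol to +13.6 kcal/mol for four in five; here it lies inside that range.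

Among these reactions a correction of +11.9 kcal/mol brought the electronic barrier to the one in free energy, within a margin of 1.7 kcal/mol, in at least four cases in five.

For this reaction the sum is 36.6 kcal/mol, the computed barrier 37.6 kcal/mol: a gap of 1.0 kcal/mol, inside the margin.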